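Which bonds have to be made and broken in `[CH:4]#[N+:7][S-:3].CN(C)[C:2]#[N:5]>>CN(C)[c:2]1[s:3][n:7][cH:4][n:5]1`?

As drawn, from left to right, this step is a 1,3-dipolar cycloaddition of a nitrile sulfide to a nitrile.

Two bonds have to be made: C4-N5 forms and S3-C2 forms. As drawn, no bond breaks outright. On the left stand two molecules. The nitrile sulfide is a chain of three atoms, C4, N7 and S3: C4 carries one hydrogen and a triple bond to N7, N7 bears a formal positive charge, and S3, bonded to N7, bears a formal negative charge. The nitrile is dimethylcyanamide, in which C2 carries a dimethylamino group and a triple bond to N5. The product is a neutral thiadiazole, a five-membered ring running S3, N7, C4, N5, C2 and back to S3. C4-N7 and N5-C2 are each a triple bond on the left and a ring bond on the right.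

Only the level of the energy changes: the geometries are those of B3LYP-D3(BJ)/def2-SVP; the energies are electronic, in the gas phase; by reaction energy is meant the difference between the separate, relaxed molecules of the two sides. At M06-2X/def2-TZVP this step's reaction energy is -63.3 kcal/mol; at ωB97M-V/def2-TZVP it is -67.9 kcal/mol; the shift is -4.6 kcal/mol. Within the class, over 61 counted steps, the same change of level shifts the reaction energy by -5.0 kcal/mol in the median, by -5.6 kcal/mol to -4.2 kcal/mol in eight of ten; this step is among those counted and lies inside that span. For a further step in this class, take 5.0 kcal/mol off the value at M06-2X/def2-TZVP, and the result estimates its reaction energy at ωB97M-V/def2-TZVP, give or take 0.8 kcal/mol, that span's farthest reach from its median; the margin tells how well the one level can stand in for the other in this class, not how accurate either is. For this step the rule yields -63.3 kcal/mol less 5.0 kcal/mol, that is -68.3 kcal/mol, where ωB97M-V/def2-TZVP gives -67.9 kcal/mol, a gap of 0.4 kcal/mol, inside the margin.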